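`N#C[C:5]#[N+:9][O-:7].O=C/[CH:4]=[CH:3]/C(F)(F)F`

Two bonds have to be made in this step: C5-C4 forms and O7-C3 forms. They join `N#C[C:5]#[N+:9][O-:7]`, in which C5 carries a cyano group and is tied through N9 to the negatively charged O7, to `O=C/[CH:4]=[CH:3]/C(F)(F)F`, in which C4 bears the aldehyde group and C3 the trifluoromethyl group. No bond is broken outright. As drawn, C5-N9 drops to a double bond and C4-C3 drops to a single bond, while the nitrogen-oxygen link stays single on both sides. The product `N#C[C:5]1=[N:9][O:7][C@H:3](C(F)(F)F)[C@H:4]1C=O` is a five-membered heterocycle with the aldehyde group and the trifluoromethyl group on neighbouring ring carbons. At the saddle point the reacting atoms form a ring of five atoms, with the aldehyde carbonyl group s-cis to the reacting C4-C3 double bond. How high does this saddle point lie, and how much energy is set free once the ring has closed? A convention comes before any energy: the level is B3LYP-D3(BJ)/def2-SVP in the gas phase and the energies are given in electronic energy, unless something else is named; a barrier is counted from the separated molecules. The saddle point and the minima on both sides were optimised at this level, and every other level named below is a single point on those structures. With its own geometries the calculation finds a barrier in electronic energy above the separated molecules at B3LYP-D3(BJ)/def2-SVP in the gas phase that comes to 10.3 kcal/mol. The ring closure then shows a reaction energy in electronic energy between the separate, relaxed molecules of the two sides at B3LYP-D3(BJ)/def2-SVP in the gas phase that comes to -38.1 kcal/mol. How far do these values depend on the level chosen? The other basis set under the same functional name comes next, with a barrier in electronic energy above the separated molecules at B3LYP-D3(BJ)/6-31G(d)//B3LYP-D3(BJ)/def2-SVP in the gas phase that comes to 8.4 kcal/mol. In terms of the shift, set against B3LYP-D3(BJ)/def2-SVP, B3LYP-D3(BJ)/6-31G(d)//B3LYP-D3(BJ)/def2-SVP lowers the barrier, counted from the separated molecules, by 1.9 kcal/mol, both in electronic energy in the gas phase. The companion value is a reaction energy in electronic energy between the separate, relaxed molecules of the two sides at B3LYP-D3(BJ)/6-31G(d)//B3LYP-D3(BJ)/def2-SVP in the gas phase that comes to -42.0 kcal/mol. Next in line is the single point that yields a barrier in electronic energy above the separated molecules at PBE0-D3(BJ)/def2-SVP//B3LYP-D3(BJ)/def2-SVP in the gas phase that comes to 10.3 kcal/mol. Here set against B3LYP-D3(BJ)/def2-SVP, PBE0-D3(BJ)/def2-SVP//B3LYP-D3(BJ)/def2-SVP moves the barrier, counted from the separated molecules, by 0.1 kcal/mol, which counts as about the same, both in electronic energy in the gas phase. For the closure of the ring it returns a reaction energy in electronic energy between the separate, relaxed molecules of the two sides at PBE0-D3(BJ)/def2-SVP//B3LYP-D3(BJ)/def2-SVP in the gas phase that comes to -45.4 kcal/mol. A further single point has a barrier in electronic energy above the separated molecules at ωB97X-D/def2-SVP//B3LYP-D3(BJ)/def2-SVP in the gas phase that comes to 13.4 kcal/mol. For this one, set against B3LYP-D3(BJ)/def2-SVP, ωB97X-D/def2-SVP//B3LYP-D3(BJ)/def2-SVP raises the barrier, counted from the separated molecules, by 3.1 kcal/mol, both in electronic energy in the gas phase. Its value for the whole step is a reaction energy in electronic energy between the separate, relaxed molecules of the two sides at ωB97X-D/def2-SVP//B3LYP-D3(BJ)/def2-SVP in the gas phase that comes to -46.6 kcal/mol. The remaining level changes both functional and basis set, and it brings a barrier in electronic energy above the separated molecules at M06-2X/def2-TZVP//B3LYP-D3(BJ)/def2-SVP in the gas phase that comes to 17.0 kcal/mol. It also has a reaction energy in electronic energy between the separate, relaxed molecules of the two sides at M06-2X/def2-TZVP//B3LYP-D3(BJ)/def2-SVP in the gas phase that comes to -43.9 kcal/mol. As for its shift, set against B3LYP-D3(BJ)/def2-SVP, M06-2X/def2-TZVP//B3LYP-D3(BJ)/def2-SVP raises the barrier, counted from the separated molecules, by 6.7 kcal/mol, both in electronic energy in the gas phase.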